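Around the reacting atoms of `C[S@@H+:1][Si-:5](c1ccc(Br)cc1)c1ccc(Br)cc1>>C[S:1][SiH:5](c1ccc(Br)cc1)c1ccc(Br)cc1`, the drawing places a methyl group and H1 on S1, and two para-bromophenyl groups on Si5. As drawn, from left to right, this step is a shift of a hydrogen from sulfur to silicon in the Lewis adduct of a silylene with a single thiol molecule, the second half of the insertion into the S-H bond, computed in the gas phase.

In the reactant, S1 carries three substituents, namely the methyl group, H1 and Si5, and it bears the formal positive charge. Si5 also carries three substituents, namely S1 and the two aryl groups, and it bears the formal negative charge. The two formally charged atoms are direct neighbours, joined by the Si5-S1 bond. Each aryl ring holds its bromine para to the carbon attached to Si5. In the drawing of the reactant, Si5 has no hydrogen, and H1 is the single hydrogen on either reacting atom.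

Two drawn changes make up the step: the S1-H1 bond breaks and the Si5-H1 bond forms. H1 is the one atom that changes its partner, and its old and new partners are bonded to each other. New in the product, `C[S:1][SiH:5](c1ccc(Br)cc1)c1ccc(Br)cc1`, is the Si5-H1 bond. Si5 now bears four substituents, namely the former H1, S1 and the two aryl groups, while S1 bears two, namely the methyl group and Si5, and neither atom carries a formal charge.

Both barriers are electronic energies in the gas phase, counted from the reactant at its lowest located minimum, on geometries from B3LYP-D3(BJ)/def2-SVP. From B3LYP/def2-SVP to B3LYP-D3(BJ)/def2-SVP this step's barrier goes from 11.3 kcal/mol to 13.3 kcal/mol: by +2.0 kcal/mol. Over 141 steps of the class, computed alike, that change has a median of +0.7 kcal/mol; its middle eight tenths run from -0.7 kcal/mol to +2.0 kcal/mol: this step lies at the upper edge of that span. The median move of the class, +0.7 kcal/mol, falls short of the allowance in size, so the allowance weighs more; the barrier at B3LYP-D3(BJ)/def2-SVP of a next step computed alike is estimated by its barrier at B3LYP/def2-SVP with the class's median added, give or take 1.4 kcal/mol: of the steps counted, eight of ten or more bear that out. If nothing is added, this step's barrier at B3LYP/def2-SVP is 2.0 kcal/mol off the one at B3LYP-D3(BJ)/def2-SVP; after the median is added the sum, 12.0 kcal/mol, stands 1.3 kcal/mol away, within the allowance. This step belongs to the 141 steps counted.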